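In `[Cl:6][C:3][Cl:5]`, C3 carries two chlorines and nothing else. In `CCOC(=O)C(C)(C)[C:4]#[CH:7]`, the terminal carbon C7 carries one hydrogen, and C4 is joined to a quaternary carbon that holds two methyl groups and an ethyl ester group. The two partners meet in `[Cl:6][C:3][Cl:5].CCOC(=O)C(C)(C)[C:4]#[CH:7]>>CCOC(=O)C(C)(C)[C:4]1=[CH:7][C@@:3]1([Cl:6])[Cl:5]`.

As drawn, from left to right, this step is an addition of a singlet carbene to an alkyne (a cyclopropene forms).

Two bonds form, C3-C7 and C3-C4, and a three-membered ring closes. That ring holds C3, C4 and C7 as drawn, C3 keeps both chlorines, and C4 and C7 are drawn with a double bond between them.

From these structures the forecaster reasoned that the carbene would be electrophilic, and that its empty orbital would reach for the filled pi orbital of the alkyne. The forecaster argued that the ester group would pull only weakly on the pi system. The forecaster reasoned that C4 would be shielded by the quaternary carbon, and that attack at C7 would place positive character on C4. The carbene should therefore attack C7 first, with C3-C7 expected to run ahead of C3-C4. The forecaster expected no intermediate and pictured the second bond forming smoothly, so the path should run in one stage. An alkyne should be less nucleophilic toward a carbene than an alkene, and the forecaster expected a barrier to match. The forecaster reasoned that the step would release much energy, and that the transition state should be early.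

What follows is electronic energy at B3LYP-D3(BJ)/def2-SVP in the gas phase wherever nothing else is named, with each barrier counted from the complex of the two partners. Also, by bond order is meant the Wiberg bond order in the IAO basis, by charge the IAO charge.

The atoms to watch on the path are C3, C4 and C7. 2% into the stretch of the path in which the bonds change, the electronic energy at B3LYP-D3(BJ)/def2-SVP in the gas phase stands at 0.9 kcal/mol above the complex of the two partners; C3-C7 is 2.83 Å long (bond order 0.10), C3-C4 is 2.55 Å long (0.09).

Where does the transition state lie? The transition state comes at 31% of the stretch of the path in which the bonds change. The blind forecast that the transition state would be early holds: judged by how far the bond changes have come at the transition state, 24% on average (under 40% early, over 60% late), the transition state is early; the per cent of the stretch says where it lies on the way, which is another measure.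

How high is the barrier? The calculation gives a barrier in electronic energy above the complex of the two partners at ωB97M-V/def2-TZVP//B3LYP-D3(BJ)/def2-SVP in the gas phase that comes to 5.4 kcal/mol. Beside it stands a barrier in electronic energy above the complex of the two partners at B3LYP-D3(BJ)/def2-SVP in the gas phase that comes to 2.3 kcal/mol. The blind forecast of 9.0 kcal/mol for the barrier in electronic energy above the complex of the two partners at B3LYP-D3(BJ)/def2-SVP in the gas phase was 6.7 kcal/mol too high.

Do the two new bonds change together or one after the other? At the transition state, C3-C4 and C3-C7 are about equally far along. C3-C7 is half changed at 50% of the stretch of the path in which the bonds change, and C3-C4 is half changed at 45% of that stretch. The blind forecast that C3-C7 would change before C3-C4 along the path stays open: the calculation does not settle it.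

As to the shape of the path, the forecast that the path would run in one stage holds: the path has a single stage.

The last point to read concerns the same two bonds, C3-C7 and C3-C4. 99% into the stretch of the path in which the bonds change, the electronic energy at B3LYP-D3(BJ)/def2-SVP in the gas phase stands at 50.2 kcal/mol below the complex of the two partners; C3-C7 is 1.67 Å long (bond order 0.92), C3-C4 is 1.45 Å long (1.01).

The point at 99% of that stretch is not the path's end: its energy stands 17.9 kcal/mol above the minimum at the product end of the path. The step has a reaction energy of -68.1 kcal/mol in electronic energy between the minima at the two ends of the path at B3LYP-D3(BJ)/def2-SVP in the gas phase.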